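`C[C@H]1[C@@]2(O)CC3=C([C@H](C2)[C:6]1=[O:4])[C@]1(C)CCCC(C)(C)[C@H]1CC3.[RuH:1]<-1<-2<-3<-4<-5<-6([O]CC[NH:3]6C)<-[cH]6[cH]5[c]4([cH]3[cH]1[c]62C)C(C)C`

The organic partner is a bridged ketone, held at its carbonyl group O4-C6 by a ruthenium complex, with a methyl group on the carbon beside C6 and a tertiary hydroxyl at the neighbouring bridgehead. The ring alkene of that bridged frame is shared with a fused pair of carbocycles, and one of those carries a gem-dimethyl group. Here is the step: `C[C@H]1[C@@]2(O)CC3=C([C@H](C2)[C:6]1=[O:4])[C@]1(C)CCCC(C)(C)[C@H]1CC3.[RuH:1]<-1<-2<-3<-4<-5<-6([O]CC[NH:3]6C)<-[cH]6[cH]5[c]4([cH]3[cH]1[c]62C)C(C)C>>C[C@H]1[C@@]2(O)CC3=C([C@H](C2)[C@H:6]1[OH:4])[C@]1(C)CCCC(C)(C)[C@H]1CC3.[Ru:1]<-1<-2<-3<-4<-56([N:3](C)CC[O]6)<-[cH]6[cH]5[c]1(C)[cH]2[cH]3[c]64C(C)C`. The step is the reduction of a carbonyl group by a ruthenium hydride and the amine bound beside it. An arrow marks a ligand atom that lends electrons to the metal, and arrows from neighbouring carbons stand together for one side-on hold. The neural network potential OrbMol v2 yielded energies and geometries. At the start Ru1 carries cymene and an amino alkoxide. On the metal sit the hydride H1 and the amine nitrogen N3, which carries the proton H3 and a methyl group, and an ethylene link joins N3 to the alkoxide oxygen. In the drawing C6-H1 and O4-H3 form, and Ru1-H1 and N3-H3 break. At the start and at the end the two molecules make up a single complex.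

The forecaster had the drawing, the kind of step, the method and a note on the starting form, and no number. The forecaster judged H1 to be made hydridic by the electron-rich cymene ring and by the oxygen donor of the chelate, and it reasoned that H3 was acidic enough to pair with O4. It expected a concerted, asynchronous transfer outside the metal's inner sphere, with H1 moving to C6 first and H3 lagging, leaving O4 held by a strong hydrogen bond at the saddle point. It judged that the ring framework and the methyl group crowded the approach to C6 and raised the barrier, while it reasoned that the hydroxyl, hydrogen bonding to the alkoxide oxygen, helped the start and the saddle point alike and largely cancelled. Counting from a bound start, the forecaster expected a modest barrier. It reasoned that forming the alcohol and relieving angle strain at C6 were favourable, whereas the unsaturated amido metal left behind was only partly repaid by donation from nitrogen and by hydrogen bonding from the alcohol, and it expected a slightly uphill result. It placed H1 roughly midway in progress at the transition state, still bound to the metal.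

OrbMol v2 was fitted to ωB97M-V/def2-TZVPD, and a small network taught at this level on like steps corrected its electronic energies. Zero-point energy is not part of the electronic energies, while a hydrogen moves in this step. Gas-phase electronic energy is meant, counted from the starting form. The path passes over a saddle point 17.6 kcal/mol above the start. The barrier starts from a single conformer and arrangement of the partners, and a lower one is not ruled out. On the barrier the forecaster offered 10.0 kcal/mol, which is 7.6 kcal/mol too low. The end lies 4.6 kcal/mol above the start, which leaves 13.0 kcal/mol for the reverse step. The forecast of 2.0 kcal/mol for the end minus the start turned out 2.6 kcal/mol too low.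

Now the geometry. The hydride still bridges metal and carbon at the saddle point, nearer to carbon, while the proton is on the move. At the transition state C6-H1 reads 1.20 Å, and Ru1-H1 is 1.97 Å at the transition state. The guess for C6-H1 in the transition state, 1.50 Å, proved 0.30 Å too long. The guess for Ru1-H1 at the saddle point, 1.72 Å, turned out 0.25 Å too short. For the proton, N3-H3 is 1.15 Å in the transition structure, and at the saddle point O4-H3 is 1.35 Å. Around these moving atoms, O4-C6 measures 1.32 Å at the transition state, and Ru1-N3 is 2.12 Å in the transition structure. The angle Ru1-H1-C6 measures 152° at the saddle, and the angle N3-H3-O4 is 172° at the transition state. No bond lengths are given for the start and the end, as too few were checked. The path runs through to the alcohol, and it is less sure that no ion pair, with the hydride alone moved, lies on the way behind a saddle point of its own.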